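The bonds that change are read by their atom labels from `C/[N:9]=[CH:5]\C.N/[CH:1]=[CH:2]/O>>C[N:9]1[CH:5](C)[CH:2](O)[CH:1]1N`. This step is classed by the bonds that change in it: a carbon-carbon bond forms, a carbon-nitrogen bond forms, a carbon-carbon double bond becomes a single bond and a carbon-nitrogen double bond becomes a single bond; the other members are steps that start from two molecules, taken from a public data set and computed anew, that share this pattern. For the class it counts which bonds change and which of them share an atom, nothing else in the molecules; no member has more than 10 non-hydrogen atoms. The imine `C/[CH:5]=[N:9]\C` joins N9 and C5 by a double bond; N9 carries a methyl group, and C5 carries a methyl group and one hydrogen. As drawn, the two methyl groups stand on the same side of that double bond. The alkene `N/[CH:1]=[CH:2]/O` carries an amino group and one hydrogen on C1, and a hydroxyl group and one hydrogen on C2, with the amino and hydroxyl groups on opposite sides of its double bond. C5-C2 forms between the imine carbon and the carbon with the hydroxyl group. N9-C1 forms between the imine nitrogen and the carbon with the amino group. C2-C1 drops to a single bond, and C5-N9 drops to a single bond. At the saddle point the reacting atoms form a ring of four atoms. The product `C[CH:5]1[CH:2](O)[CH:1](N)[N:9]1C` is new in its saturated four-membered ring of one nitrogen and three carbons: N9 now bears three carbons, C5 keeps its link to nitrogen beside a new link to C2, and C1 bears two nitrogens, N9 and the amino group. On geometries from B3LYP-D3(BJ)/def2-SVP throughout: electronic energies in the gas phase, with barriers from the separated molecules. Between B3LYP/def2-SVP and B3LYP-D3(BJ)/def2-SVP this step's barrier moves by -6.9 kcal/mol: from 55.6 kcal/mol to 48.7 kcal/mol. That move has a median of -7.2 kcal/mol in its class (85 steps computed alike) and runs from -8.4 kcal/mol to -5.9 kcal/mol in eight of ten: this step lies inside that span. Take the barrier at B3LYP/def2-SVP of a next step computed alike and add the median of its class; the barrier at B3LYP-D3(BJ)/def2-SVP should lie within 1.3 kcal/mol of that: eight of ten or more of the counted steps lay inside. With nothing added this step's barriers at B3LYP/def2-SVP and at B3LYP-D3(BJ)/def2-SVP lie 6.9 kcal/mol apart; with the median added the sum reads 48.4 kcal/mol and misses by 0.3 kcal/mol: within the allowance. This step is one of the 85 steps counted.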